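Let us begin with what the forecaster could see and what it could not. It had no number of the calculation, neither an energy nor a distance. It did have the structures, the bonds that change, the level and the medium. We put the same drawing on the board: `C1CC1[NH2+:9][BH3-:6].C[C:3](C(F)(F)F)=[O:4]>>C1CC1[NH:9][BH2:6].C[C@H:3](C(F)(F)F)[OH:4]`.

As drawn, from left to right, this step is a transfer of two hydrogens from an amine borane to a carbonyl group.

Partner A is `[BH3-:6][NH2+:9]C1CC1`, which bears B6, H6, H9 and N9, and partner B is `C[C:3](=[O:4])C(F)(F)F`, which bears C3 and O4.

Let us read the drawing slowly. In partner A, B6 and N9 are joined to each other, B6 carries H6, and N9 carries H9 and a cyclopropyl group. In partner B, C3 carries a methyl group and the trifluoromethyl group, and a double bond joins C3 to O4. On the right of the arrow, the former H6 sits on C3 and the former H9 sits on O4. So H9-N9 and B6-H6 break, H9-O4 and H6-C3 form, and C3-O4 drops to a single bond.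

Now the forecaster's reasoning. The forecaster reasoned that the trifluoromethyl group would pull electron density out of the carbonyl and make C3 an eager hydride acceptor. It reasoned that the transition state should then arrive before the hydride had travelled far. The forecaster expected B6-H6 to be moderately stretched and the forming H6-C3 bond to be still long. It also expected the proton to trail the hydride, since the oxygen would become basic only as the hydride arrived. H9 should then still be essentially bonded to N9, with that bond stretched only slightly. The forecaster judged the transition state as a whole to be early. For the height of the barrier, the forecaster argued that the activated carbonyl and the organised cyclic arrangement should bring it down from what an unactivated ketone would need.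

Now we turn to the calculation, and we take the path as a whole before its details. The path runs in one stage.

Let us start where H6 lands, with an H6-C3 distance of 1.11 Å at the product end of the path as our mark on the board. The optimised saddle point has an H6-C3 distance of 1.42 Å at the transition state. The forecast of 1.50 Å for H6-C3 is 0.08 Å longer than the calculated value and counts as a hit.

We move across to nitrogen, where the path opens with an H9-N9 distance of 1.03 Å at the reactant end of the path. At the saddle point we write down an H9-N9 distance of 1.10 Å at the transition state. The forecast of 1.14 Å for H9-N9 is 0.04 Å longer than the calculated value and counts as a hit.

For the other two distances on our drawing, the saddle point has an H9-O4 distance of 1.47 Å and a B6-H6 distance of 1.35 Å.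

Distances alone leave us short of a scale, so we bring in a second measure. Charges are IAO charges and bond orders are Wiberg bond orders in the IAO basis, at B3LYP-D3(BJ)/def2-SVP. Taking the carbon side of the ring of atoms, H6-C3 stands at 41% of its change in bond order at the transition state, and B6-H6 stands at 44% of its change in bond order. On the oxygen side, H9-O4 stands at 22% of its change in bond order, and H9-N9 stands at 22% of its change in bond order. The four forming and breaking bonds have made 32% of their change in bond order on average. The blind forecast that the transition state would be early holds: the saddle point is early.

C3-O4 and B6-N9 belong on the board as well, and the saddle point has a bond order of 1.42 for C3-O4 at the transition state and a bond order of 0.88 for B6-N9. We can also ask what the two molecules exchange in charge. Partner A has given up 0.29 e of charge at the transition state, and partner B has taken up 0.29 e of charge at the transition state.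

That leaves the energy, which we have kept for the end of the board. What follows is electronic energy with zero-point energy at ωB97M-V/def2-TZVP on geometries from B3LYP-D3(BJ)/def2-SVP in the gas phase wherever nothing else is named, with each barrier counted from the complex of the two partners. For the whole step, the calculation arrives at a reaction energy in electronic energy with zero-point energy between the minima at the two ends of the path at ωB97M-V/def2-TZVP//B3LYP-D3(BJ)/def2-SVP in the gas phase that comes to -21.6 kcal/mol.

Now the climb to the saddle point. With the saddle point and the minima on both sides kept as optimised at B3LYP-D3(BJ)/def2-SVP, the barrier in electronic energy with zero-point energy above the complex of the two partners in the gas phase comes to 4.6 kcal/mol at B3LYP-D3(BJ)/def2-SVP, 6.1 kcal/mol at B3LYP-D3(BJ)/def2-TZVP, 2.1 kcal/mol at PBE0-D3(BJ)/def2-SVP, 3.3 kcal/mol at PBE0-D3(BJ)/def2-TZVP and 8.7 kcal/mol at ωB97M-V/def2-TZVP. The blind forecast of 20.0 kcal/mol for the barrier in electronic energy with zero-point energy above the complex of the two partners at ωB97M-V/def2-TZVP//B3LYP-D3(BJ)/def2-SVP in the gas phase lies 11.3 kcal/mol over the calculated value.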